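How high is the barrier for this step on our purine substrate? Here is the drawing: `[Pd:3](<-[P:4](c1ccccc1)(c1ccccc1)c1ccccc1)([Br:6])[CH2:5][CH2:1]c1ncnc2n(-c3ccc(cc3)OCC(C)C)cnc21>>[PdH:3]<-1(<-[CH:1](c2ncnc3n(-c4ccc(OCC(C)C)cc4)cnc32)=[CH2:5]1)(<-[P:4](c1ccccc1)(c1ccccc1)c1ccccc1)[Br:6]`

What happens here is a beta-hydride elimination at palladium. Pd3 sits on C5, a methylene carbon, and C5-C1 leads on to the carbon that carries H1 and the heteroaryl group. That group is a purine attached through its six-membered ring. A nitrogen of its five-membered ring bears a phenyl ring, and the far end of that phenyl ring holds an isobutyl ether. This whole aromatic arm stays the same from start to end of the drawing. What else sits on the metal? At the start Pd3 carries triphenylphosphine and bromide. The source of both geometries and energies is the neural network potential OrbMol v2. Which atoms move? In the drawing Pd3-H1 forms while C1-H1 breaks; C1 joins Pd3 as part of the bound alkene.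

The drawing leaves some questions. Does H1 already lean toward the metal before the step begins? At the start H1 and C1 are held by Pd3 in an agostic contact that is not drawn. Where do the groups stand around Pd3? At the start C5 stands across Pd3 from P4, at the end the former H1 from Br6; rearranged forms were not computed.

How far has H1 travelled by the saddle? In the first minimum C1-H1 is 1.21 Å, at the saddle point 1.64 Å. Pd3-H1 passes from 1.55 Å at the transition state to 1.52 Å in the second minimum. How does the metal hold the two carbons meanwhile? Pd3-C1 runs from 2.30 Å in the first minimum to 2.24 Å in the transition structure. At the transition state Pd3-C5 measures 2.13 Å; it is 2.01 Å in the first minimum and 2.31 Å in the second minimum. Has the alkene formed by then? At the saddle point C5-C1 reads 1.40 Å; it is 1.49 Å in the first minimum and 1.36 Å in the second minimum. What does the phosphine do along the way? Pd3-P4 comes to 2.30 Å at the saddle point, against 2.36 Å in the first minimum and 2.24 Å in the second minimum.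

Before the energies, a word on where they come from. OrbMol v2 aims to copy ωB97M-V/def2-TZVPD, and a small network trained at that level on like steps corrected its electronic energies. And the bromide? Pd3-Br6 moves from 2.45 Å through 2.50 Å in the transition structure to 2.54 Å. The measure is gas-phase electronic energy, from the first minimum. The path goes over a saddle point 1.6 kcal/mol above the start. One initial conformer underlies the barrier. And where does it come down? The step ends 2.0 kcal/mol below its start. How far can we trust that barrier? In one direction, forward or back, the barrier is near the error of the method. Zero-point energy is left out of the electronic energies, while a hydrogen moves in this step. Only this one step of the cycle was computed.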